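In `O=[C:8]1[CH2:6]C[C@@H:3]1O>>O=[C:8]=[CH:6]C[CH2:3]O`, C3-H6 forms. C6-H6 breaks. C3-C8 breaks. C6-C8 rises to a double bond. A carbon-hydrogen bond forms, a carbon-carbon bond breaks, a carbon-hydrogen bond breaks and a carbon-carbon single bond becomes a double bond: this pattern the step shares with the other members of its class, steps that start from one molecule, all from two public data sets, all recomputed alike. The sorting looks at the changing bonds and at which of them share an atom, at nothing beyond in the molecule; the members hold up to 10 non-hydrogen atoms. The reactant is a cyclobutanone, a four-membered carbocycle of C8, C6, C3 and one unlabelled methylene carbon, with the carbonyl group at C8. In this ring C8 is bonded to both C6 and C3, and the unlabelled methylene carbon links C6 to C3. C6 is itself a methylene carbon, and H6 is one of its two hydrogens. C3 is a stereocentre that bears a hydroxyl group and one hydrogen of its own. H6 passes between C6 and C3, two ring atoms that share no bond. At the saddle point the reacting atoms C3, C8, C6 and H6 form a ring of four atoms. The product is the open-chain ketene `O=[C:8]=[CH:6]C[CH2:3]O`: C8 bears its oxygen and a double bond to C6, C6 has one hydrogen left, and C3 has become a methylene carbon that bears the hydroxyl group and the former H6, with its stereocentre gone. On geometries from B3LYP-D3(BJ)/def2-SVP throughout: electronic energies in the gas phase, with barriers from the minimum at the reactant end of the path. This step's barrier is 81.4 kcal/mol at M06-2X/def2-TZVP and 81.5 kcal/mol at ωB97M-V/def2-TZVP: it moves by +0.1 kcal/mol. The class's own record, 309 steps computed alike: a median move of +0.2 kcal/mol, eight of ten from -1.6 kcal/mol to +1.3 kcal/mol: this step lies inside that span. A small median move, +0.2 kcal/mol: the allowance is what to mind; the barrier at ωB97M-V/def2-TZVP of a next step computed alike is estimated by its barrier at M06-2X/def2-TZVP with the class's median added, give or take 1.8 kcal/mol: it held in eight of ten or more of these steps. Taken as it is, this step's barrier at M06-2X/def2-TZVP misses the one at ωB97M-V/def2-TZVP by 0.1 kcal/mol; the sum with the median, 81.6 kcal/mol, is 0.1 kcal/mol off, within the allowance. The 309 steps counted include this step.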